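What exactly happens along `CO[C@@:11]12[CH:4]=[CH:10][C@@H:1]([CH2:9][CH2:6]1)[C:7](C)=[C:8]2C#N>>CO[c:11]1[cH:4][cH:10][cH:1][c:7](C)[c:8]1C#N.[CH2:9]=[CH2:6]`?

Start with what sits on the reacting atoms. C11 carries the methoxy group and is bonded to C4, C8 and C6. Beside it, C8 carries the cyano group and is joined by a double bond to C7, which carries a methyl group. At the other bridgehead, C1 carries a hydrogen and is bonded to C10, C7 and C9. C4 and C10 share the other double bond of the drawn structure, and C9 and C6 make up the two-carbon bridge. Two bonds break, C11-C6 and C1-C9, and C9 and C6 leave as ethylene.

The step drawn here, read from left to right, is a retro-Diels-Alder loss of an alkene from a bicyclooctadiene to an arene.

From the structures alone the forecaster reasoned that the methoxy oxygen should feed electron density into C11 as C11-C6 lengthens. The forecaster reasoned that the cyano group on C8 would pull the opposite way, and it thought C11 would be a push-pull site. It expected C11-C6 to change before C1-C9 because C1 carries only hydrogen. The forecaster expected a large driving force from the new ring, so it judged that the transition state should sit early. It thought the help at C11 would be too weak to create a second stage, and it expected one transition state with no intermediate plateau. The forecaster reasoned that the new ring and the help at C11 should bring the barrier down.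

Now follow the path. The level is B3LYP-D3(BJ)/def2-SVP in the gas phase, the energies are given in electronic energy and a barrier is counted from the minimum at the reactant end of the path, unless something else is named. Throughout, by bond order is meant the Wiberg bond order in the IAO basis, by charge the IAO charge.

Where does the transition state lie? The transition state is reached at 43% of the stretch of the path in which the bonds change. The bonds to watch at that saddle point are C11-C6 and C1-C9. 43% of the way along the stretch of the path in which the bonds change, the electronic energy at B3LYP-D3(BJ)/def2-SVP in the gas phase lies 26.9 kcal/mol above the minimum at the reactant end of the path; C11-C6 measures 2.11 Å (bond order 0.45), C1-C9 measures 2.04 Å (0.51).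

For the placing of this saddle point, the blind forecast that the transition state would be early does not hold: early or late is judged here by the bond orders: on average the two breaking bonds have come 50% of their way at the transition state (early under 40%, late over 60%), which makes it central; the place on the way, in per cent of the stretch, is a second measure.

Each of the two breaking bonds has its own mark along the stretch. C11-C6 reaches half of its change at 41% of the stretch of the path in which the bonds change, and C1-C9 reaches half of its change at 45% of that stretch. The blind forecast that C11-C6 would change before C1-C9 along the path stays open: the calculation does not settle it.

As for the shape of the profile, the forecast that the path would run in one stage holds: the path runs in one stage.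

How high is the climb? The calculation gives a 33.7 kcal/mol barrier in electronic energy above the minimum at the reactant end of the path at ωB97M-V/def2-TZVP//B3LYP-D3(BJ)/def2-SVP in the gas phase. The path's own profile stands at a 26.9 kcal/mol barrier in electronic energy above the minimum at the reactant end of the path at B3LYP-D3(BJ)/def2-SVP in the gas phase. The blind forecast of 32.0 kcal/mol for the barrier in electronic energy above the minimum at the reactant end of the path at B3LYP-D3(BJ)/def2-SVP in the gas phase came out 5.1 kcal/mol too high.

Further along, the atoms to look at are the bridge carbons C6 and C9. 97% of the way along the stretch of the path in which the bonds change, the electronic energy at B3LYP-D3(BJ)/def2-SVP in the gas phase lies 6.3 kcal/mol above the minimum at the reactant end of the path; C11-C6 measures 2.59 Å (bond order 0.05), C1-C9 measures 2.59 Å (0.06). The point at 97% of that stretch is not the path's end: its energy stands 15.2 kcal/mol above the minimum at the product end of the path. The reaction as a whole comes to a -8.9 kcal/mol reaction energy in electronic energy between the minima at the two ends of the path at B3LYP-D3(BJ)/def2-SVP in the gas phase.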